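The bonds to read off `C=C/[CH:3]=[N+:1](/C)[O-:4].C[C:5](C)=[N:7]CC#N>>C=C[C@@H:3]1[N:1](C)[O:4][C:5](C)(C)[N:7]1CC#N` are two new ones, C3-N7 and O4-C5. C3-N1 drops to a single bond. N7-C5 drops to a single bond. N1 starts with a positive formal charge and O4 with a negative one, and the product carries neither. C3 bears the vinyl group, C5 two methyl groups, N7 the cyanomethyl group and N1 a methyl group. In the product, C3, N1, O4, C5 and N7 make up a ring of five atoms.

As drawn, from left to right, this step is a 1,3-dipolar cycloaddition of a nitrone to an imine.

How high is the barrier at this one saddle point? Unless something else is named, barriers are counted from the separated molecules and given in electronic energy, in the gas phase, at ωB97M-V/def2-TZVP//B3LYP-D3(BJ)/def2-SVP. On that footing the saddle point carries a 17.1 kcal/mol barrier in electronic energy above the separated molecules at ωB97M-V/def2-TZVP//B3LYP-D3(BJ)/def2-SVP in the gas phase.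

What becomes of that number from one kind of energy to the next? The first stop along this line is an 18.6 kcal/mol barrier in electronic energy with zero-point energy above the separated molecules at ωB97M-V/def2-TZVP//B3LYP-D3(BJ)/def2-SVP in the gas phase. The next stop is a 17.7 kcal/mol barrier in enthalpy above the separated molecules at ωB97M-V/def2-TZVP//B3LYP-D3(BJ)/def2-SVP in the gas phase. The free energy opens with a 32.7 kcal/mol barrier in free energy (harmonic, 1 atm) above the separated molecules at ωB97M-V/def2-TZVP//B3LYP-D3(BJ)/def2-SVP in the gas phase. The treatment of the low modes then brings a 33.0 kcal/mol barrier in free energy (low modes after Grimme, 1 atm) above the separated molecules at ωB97M-V/def2-TZVP//B3LYP-D3(BJ)/def2-SVP in the gas phase. A standard state fixes the concentration at which every dissolved species is taken to be present when a free energy is quoted. The molar standard state brings a 30.8 kcal/mol barrier in free energy (harmonic, 1 M) above the separated molecules at ωB97M-V/def2-TZVP//B3LYP-D3(BJ)/def2-SVP in the gas phase. Its counterpart for the low modes is a 31.1 kcal/mol barrier in free energy (low modes after Grimme, 1 M) above the separated molecules at ωB97M-V/def2-TZVP//B3LYP-D3(BJ)/def2-SVP in the gas phase.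

Do the same structures give one electronic barrier at every level? In the calculation, level after level on the same structures (the saddle point and the minima on both sides, from B3LYP-D3(BJ)/def2-SVP), the barrier in electronic energy above the separated molecules in the gas phase reads 14.0 kcal/mol at B3LYP-D3(BJ)/def2-SVP, 14.4 kcal/mol at B3LYP-D3(BJ)/6-31G(d), 18.4 kcal/mol at PBE0-D3(BJ)/def2-TZVP, 18.8 kcal/mol at ωB97X-D/6-311+G(d,p) and 17.1 kcal/mol at ωB97M-V/def2-TZVP. With the geometry's own level as the reference, in electronic energy in the gas phase, the change from B3LYP-D3(BJ)/def2-SVP to B3LYP-D3(BJ)/6-31G(d)//B3LYP-D3(BJ)/def2-SVP moves the barrier, counted from the separated molecules, by 0.4 kcal/mol: the two values count as about the same. Next in line, in electronic energy in the gas phase, the change from B3LYP-D3(BJ)/def2-SVP to PBE0-D3(BJ)/def2-TZVP//B3LYP-D3(BJ)/def2-SVP raises the barrier, counted from the separated molecules, by 4.4 kcal/mol. Then, in electronic energy in the gas phase, the change from B3LYP-D3(BJ)/def2-SVP to ωB97X-D/6-311+G(d,p)//B3LYP-D3(BJ)/def2-SVP raises the barrier, counted from the separated molecules, by 4.8 kcal/mol.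

Where does the step lead? The path shows a reaction energy of -3.9 kcal/mol in electronic energy between the minima at the two ends of the path at B3LYP-D3(BJ)/def2-SVP in the gas phase. The path also shows a reaction energy of -11.7 kcal/mol in electronic energy between the minima at the two ends of the path at ωB97M-V/def2-TZVP//B3LYP-D3(BJ)/def2-SVP in the gas phase.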